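How does the transition state of this step share the work between the bond that forms and the bond that breaks? Here is the step on our board: `O=[S@@:8](c1ccccc1)[O:3][CH2:1][C:2]#[C:4]c1ccccc1>>O=[S@@:8](c1ccccc1)(=[O:3])[C:4](c1ccccc1)=[C:2]=[CH2:1]`. The step drawn here, read from left to right, is a [2,3] rearrangement of a propargyl sulfinate to an allenyl sulfone.

Let us read the left side. S8 carries a phenyl ring, a doubly bonded oxygen and O3. O3 leads to the methylene carbon C1, C1 leads to the alkyne carbon C2, and C2 is triply bonded to C4, which bears another phenyl ring. On the right, S8 sits directly on C4, and C4, C2 and C1 form a chain of two cumulated double bonds. So each end of the new bond bears a phenyl ring. The drawing asks for one bond made and one bond broken: C4-S8 forms and C1-O3 breaks. Meanwhile C2-C1 rises to a double bond, O3-S8 rises to a double bond, and C4-C2 drops to a double bond.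

At the transition state the reacting atoms form a ring of five atoms: S8, O3, C1, C2 and C4. How long are our two bonds there? The saddle point shows 1.94 Å for C4-S8 and 1.63 Å for C1-O3 at the transition state. For comparison, the two ends of the path hold a C1-O3 distance of 1.43 Å at the reactant end of the path and a C4-S8 distance of 1.83 Å at the product end of the path.

How far has each bond come? Here bond orders are Wiberg bond orders in the IAO basis and charges are IAO charges, at B3LYP-D3(BJ)/def2-SVP. C4-S8 stands at 86% of its change in bond order at the transition state, and C1-O3 stands at 28% of its change in bond order. C4-S8 is further along than C1-O3 at the transition state. The two bonds show a synchronicity of 0.50 at the transition state.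

Where does that put the structure between the two ends? The saddle point is central, and on average the two forming and breaking bonds stand at 57% of their change in bond order at the transition state.

What happens to the charge on the two atoms of the new bond? S8 carries 1.23 e on S8 at the reactant end of the path, and then 1.68 e on S8 at the transition state. C4 carries -0.04 e on C4 at the reactant end of the path, and then -0.20 e on C4 at the transition state.

Which bond carries the motion across the saddle point? The optimised structure has a single imaginary frequency of 169i cm-1, and of the stretching of the two forming and breaking bonds in the imaginary mode, C1-O3 makes up 93%.

Now we ask how high the climb is and where the step ends. Read every energy as electronic energy at ωB97X-D/def2-TZVP on geometries from B3LYP-D3(BJ)/def2-SVP in the gas phase unless the sentence names something else, and every barrier as measured from the minimum at the reactant end of the path. The climb comes out as a 26.5 kcal/mol barrier in electronic energy above the minimum at the reactant end of the path at ωB97X-D/def2-TZVP//B3LYP-D3(BJ)/def2-SVP in the gas phase. The step ends with a reaction energy of -13.9 kcal/mol in electronic energy between the minima at the two ends of the path at ωB97X-D/def2-TZVP//B3LYP-D3(BJ)/def2-SVP in the gas phase.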